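In `COC(=O)O[C:6]1=[CH:7][CH:9]=[CH:5][C@:3]1(C)[C:1](=O)OC>>COC(=O)O[C@@:6]1([C:1](=O)OC)[CH:7]=[CH:9][CH:5]=[C:3]1C` the bond to make is C1-C6 and the bond to break is C1-C3.

As drawn, from left to right, this step is a [1,5]-sigmatropic shift of an acyl group around a cyclopentadiene ring.

The reactant is a cyclopentadiene with three substituents on a ring of five carbons: C3, C5, C9, C7 and C6. C3 is the one saturated ring carbon. It is a stereocentre with four carbon neighbours: the ring atoms C5 and C6, a methyl group, and C1, the carbonyl carbon of a methyl ester. The two ring double bonds are C6-C7 and C9-C5. C6 is one end of this diene and is directly bonded to C3 in the ring. It carries a methyl carbonate group through oxygen and has no hydrogen. C7, C9 and C5 each carry one hydrogen, and none of these hydrogens changes place in the step.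

C1 is the carbon that changes partner. It keeps its carbonyl oxygen and its methoxy oxygen, and its bond to the ring passes from C3 to the neighbouring C6. The ring bond that joins C3 and C6 stays in place, so the ring remains five-membered.

In the product, C3-C5 and C7-C9 are the new double bonds, while C6-C7 and C9-C5 are single bonds. C6 is now the saturated ring carbon and a stereocentre, bearing both the carbonate oxygen and the ester group. C3 is now a doubly bonded ring carbon with the methyl group as its one substituent.

Gas phase, electronic energies, barriers from the reactant at its lowest located minimum; the geometries come from B3LYP-D3(BJ)/def2-SVP.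

From B3LYP-D3(BJ)/def2-SVP to ωB97M-V/def2-TZVP this step's barrier goes from 30.2 kcal/mol to 33.0 kcal/mol: by +2.8 kcal/mol.

The class's own record, 136 steps computed alike: a median move of +2.2 kcal/mol, eight of ten from 0.0 kcal/mol to +3.3 kcal/mol: this step lies inside that span.

For a next step of this class computed alike: add the class's median to the barrier at B3LYP-D3(BJ)/def2-SVP and allow for 2.2 kcal/mol: in eight of ten or more of these steps the sum lay that near the barrier at ωB97M-V/def2-TZVP.

On this step itself 30.2 kcal/mol with the median added gives 32.4 kcal/mol, 0.6 kcal/mol from the 33.0 kcal/mol at ωB97M-V/def2-TZVP: within that allowance; taken as it is, the barrier at B3LYP-D3(BJ)/def2-SVP misses that at ωB97M-V/def2-TZVP by 2.8 kcal/mol; this step is one of the 136 steps counted.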